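`C[N+:9]([C-:6](c1cccc(C#N)c1)[CH:7]=[CH2:1])=[CH2:8]`

The bonds that have to change run among the labelled atoms C1, C6, C7, C8 and N9 of `C[N+:9]([C-:6](c1cccc(C#N)c1)[CH:7]=[CH2:1])=[CH2:8]>>C[N:9]1[C:6](c2cccc(C#N)c2)=[CH:7][CH2:1][CH2:8]1`. The step drawn here, read from left to right, is a 1,5-electrocyclisation of a C-vinyl azomethine ylide. The labelled atoms of the reactant `[CH2:1]=[CH:7][C-:6](c1cccc(C#N)c1)[N+:9](=[CH2:8])C` form an open chain, running C8, N9, C6, C7, C1. N9 carries the formal positive charge and a methyl group, and it is double-bonded to C8, a methylene end. C6, joined to N9, carries the formal negative charge and a phenyl ring, and that ring has a cyano group meta to its point of attachment. C6 is also joined by a single bond to C7, a carbon with one hydrogen, and C7 is double-bonded to C1, the other methylene end. C8 and C1 stand at the two termini of the chain and share no bond in the reactant. Four bonds change. C8-C1 forms between those termini, and it is the one new bond between atoms that were unconnected. C6-C7 rises to a double bond. N9-C8 drops to a single bond, and C7-C1 drops to a single bond. The product `C[N:9]1[CH2:8][CH2:1][CH:7]=[C:6]1c1cccc(C#N)c1` is a neutral molecule with a new five-membered ring of N9, C6, C7, C1 and C8. In it, N9 is a neutral ring nitrogen bearing the methyl group, C6 bears the cyano-substituted phenyl ring on its double bond to C7, and C1 and C8 are ring methylene carbons. On geometries from B3LYP-D3(BJ)/def2-SVP throughout: electronic energies in the gas phase, with barriers from the reactant at its lowest located minimum. 11.2 kcal/mol at B3LYP/def2-SVP, 11.2 kcal/mol at B3LYP-D3(BJ)/def2-SVP: this step's barrier moves by 0.0 kcal/mol between the two. In its class, 93 steps computed alike, the same change comes to -0.5 kcal/mol in the median and to between -1.0 kcal/mol and +0.1 kcal/mol in eight of ten: this step lies inside that span. A small median move, -0.5 kcal/mol: what counts on a next step of this class computed alike is the allowance, 0.6 kcal/mol around the barrier at B3LYP/def2-SVP with the median added: it held in eight of ten or more of these steps. For this step too the sum came within the allowance: 10.7 kcal/mol, 0.5 kcal/mol from its barrier at B3LYP-D3(BJ)/def2-SVP; with nothing added the two barriers lie 0.0 kcal/mol apart; this step is itself among the 93 steps counted.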